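`Cl[C:4]#[N+:2][O-:1].FC(F)(F)Oc1ccc([C:6]#[N:8])cc1>>FC(F)(F)Oc1ccc(-[c:6]2[o:1][n:2][c:4](Cl)[n:8]2)cc1`

`[CH:4]#[N+:2][O-:1].FC(F)(F)Oc1ccc([C:6]#[N:8])cc1>>FC(F)(F)Oc1ccc(-[c:6]2[o:1][n:2][cH:4][n:8]2)cc1`

One class holds both reactions shown: taken from left to right as drawn, either one is a 1,3-dipolar cycloaddition of a nitrile oxide to a cyano group.

The chloro member and the hydrogen member use the same nitrile on the left-hand side: a benzene ring with the cyano group C6-N8 on one carbon and a trifluoromethoxy group on the ring carbon across from it. Beside it stands a nitrile oxide, with C4 triple-bonded to N2 and N2 singly bonded to O1. N2 carries a formal plus charge and O1 a formal minus charge. The right-hand side of each reaction is one molecule, and it holds a new five-membered ring. Reading round that ring gives O1, N2, C4, N8, C6 and back to O1. The bonds that the right-hand side has and the left-hand side lacks are C4-N8 and O1-C6, the same two in both members. No link between two atoms is gone altogether. C4-N2 and N8-C6 are triple bonds on the left-hand side, and each is a double bond in the ring when that ring is drawn with localised bonds. The formal charges on N2 and O1 are gone. The one group that is changed is the substituent on C4: a chlorine atom in the chloro member, a hydrogen atom in the hydrogen member. On both sides it sits directly on an atom whose bonds change. On the left-hand side that atom is the carbon end of the nitrile oxide, and on the right-hand side it is the ring carbon between N2 and N8.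

Right-hand side less left-hand side, taken between the separate, relaxed molecules of the two sides: that is either member's reaction energy; a difference of 1.0 kcal/mol or less is too close to call; above that, the lower reaction energy is the more negative or less positive one; neither kind of energy has structures of its own: structures and harmonic frequencies are those of B3LYP-D3(BJ)/def2-SVP; only the kind of energy changes; level and medium stay B3LYP-D3(BJ)/def2-SVP and the gas phase; the conditions behind a free energy are an ideal gas at 1 atm for each molecule, and 298.15 K; both reactions join two molecules into one; the entropy lost with the free motion of two molecules enters only the free energy, with a plus sign.

For the reaction energy in electronic energy the calculation returns -66.2 kcal/mol for the chloro member and -57.7 kcal/mol for the hydrogen member; the difference comes to 8.5 kcal/mol, and the lower value belongs to the chloro member.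

Taken in free energy, the reaction energy is -46.8 kcal/mol in the chloro member's case and -39.9 kcal/mol in the hydrogen member's: the chloro member is lower in reaction energy by 6.9 kcal/mol.

Subtracting the chloro member's reaction energy from the hydrogen member's gives the energy of a formal exchange: the hydrogen member's reaction forwards, the chloro member's backwards.

The step from electronic energy to free energy changes the reaction energy of the chloro member by +19.4 kcal/mol and that of the hydrogen member by +17.8 kcal/mol; the difference between the two changes by 1.6 kcal/mol, from +8.5 kcal/mol to +6.9 kcal/mol.

Within the class (60 counted pairs from 45 reactions), the median shift of a reaction energy is 17.7 kcal/mol in size, the median change of a difference 0.5 kcal/mol; eight in ten differences change by 1.3 kcal/mol or less; 39 pairs can be ranked in electronic energy, and in free energy the ranking is unchanged in 31, reversed in none and lost, as too close, in 8; this pair was itself counted for the class.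

Given a further pair from this class, carry the difference in electronic energy over unchanged; eight times out of ten the difference in free energy lies within 1.3 kcal/mol of that; in 31 of the 39 ranked pairs the lower member stays the same; one reaction energy alone shifts by 17.7 kcal/mol in the median, at least double the 0.5 kcal/mol of a difference; the accuracy of the harmonic treatment is not what these counts test.

In this pair the difference changes by 1.6 kcal/mol, outside the rule's 1.3 kcal/mol; in electronic energy as in free energy, the lower reaction energy belongs to the chloro member.

How often such an estimate holds was counted on some computed cases of the class; for further cases it may hold less often.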